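On seeing the structures, the forecaster thought of a hydrogen transfer through a ring of reacting atoms that expels an alkene. The reactant is `CCNC(C)(C)C=O`, and the labelled form `CC(C)([CH:6]=[O:2])[NH:1][CH2:7][CH3:8]` tells what must happen. C7-N1 breaks and C8-H8 breaks. N1-C6 forms and O2-H8 forms. What leaves is `C=C`, and what stays is `CC1(C)[NH:1][CH:6]1[OH:2]`, in which the nitrogen, C6 and the carbon with the two methyl groups make a ring of three atoms.

How high would such a step stand? The forecaster reasoned that a hydrogen has to be taken from an unactivated methyl group, and that this alone should cost a great deal. It reasoned further that closing a three-membered ring should make the step harder than an ordinary alkene expulsion of this type. The forecaster judged the two methyl groups to help the closure by compressing the angle between the nitrogen and the aldehyde arm, but it thought that this help could not make up for the cost of the small ring. The barrier was therefore expected to lie above what an ordinary case of the type would ask.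

Where on the path should the saddle point sit? The forecaster argued that a step that costs energy and ends in such a ring should have a transition state that looks like the products. The migrating hydrogen was expected to be stretched away from C8, and the new bond from the nitrogen to C6 was expected to be fairly short already.

What has to be known at the start is the geometry at the saddle point, where the reacting atoms form a ring of six atoms. The bond to ask about is the closing one, and the optimised structure has N1-C6 at 1.93 Å at the transition state. On that distance, the forecast of 1.90 Å for N1-C6 is 0.03 Å shorter than the calculated value and counts as a hit. Next comes the hydrogen that leaves its carbon. It starts from C8-H8 at 1.10 Å at the reactant end of the path, and the saddle point shows C8-H8 at 1.32 Å at the transition state. The forecast of 1.40 Å for C8-H8 is 0.08 Å longer than the calculated value and counts as a hit. For completeness the other two distances belong here: the calculation places O2-H8 at 1.30 Å and C7-N1 at 2.31 Å.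

The height of the step needs a convention: what follows is electronic energy at ωB97M-V/def2-TZVP on geometries from B3LYP-D3(BJ)/def2-SVP in the gas phase wherever nothing else is named, with each barrier counted from the minimum at the reactant end of the path. The climb from `CCNC(C)(C)C=O` comes out as a barrier in electronic energy above the minimum at the reactant end of the path at ωB97M-V/def2-TZVP//B3LYP-D3(BJ)/def2-SVP in the gas phase that comes to 82.2 kcal/mol. As to this height, the blind forecast of 60.0 kcal/mol for the barrier in electronic energy above the minimum at the reactant end of the path at ωB97M-V/def2-TZVP//B3LYP-D3(BJ)/def2-SVP in the gas phase lies 22.2 kcal/mol under the calculated value. The products lie at a reaction energy in electronic energy between the minima at the two ends of the path at ωB97M-V/def2-TZVP//B3LYP-D3(BJ)/def2-SVP in the gas phase that comes to 30.9 kcal/mol.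

How far have the bonds come at the saddle point? Lengths alone do not tell, and a measure is needed: by bond order is meant the Wiberg bond order in the IAO basis, by charge the IAO charge, at B3LYP-D3(BJ)/def2-SVP. Of the two forming bonds, N1-C6 has made 48% of its change in bond order at the transition state, and O2-H8 has made 44% of its change in bond order. Of the two breaking bonds, C8-H8 has made 50% of its change in bond order, and C7-N1 has made 68% of its change in bond order. On average the four forming and breaking bonds stand at 53% of their change in bond order. Regarding the place of the saddle point on the path, the blind forecast that the transition state would be late does not hold: the saddle point is central.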